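On seeing `CO[C:6](=[CH2:7])[O:1][CH2:2][C:8](c1cccc(Cl)c1)=[CH2:9]>>CO[C:6]([CH2:7][CH2:9][C:8](c1cccc(Cl)c1)=[CH2:2])=[O:1]`, the forecaster thought of one shift of bonds running round a single ring. As drawn, from left to right, this step is a Claisen-type [3,3]-sigmatropic rearrangement of an allyl vinyl or allyl aryl ether, sulfide or amine.

The drawing can be read atom by atom. C6 carries the methoxy group, a double bond to C7 and a single bond to O1. O1 is joined to C2, C2 to C8, and C8 carries the chlorine-bearing aryl group and a double bond to C9. Both C7 and C9 are methylene carbons, and C2 is a methylene carbon too. The aryl group thus stands on the central carbon of the three-atom unit C2, C8, C9, and the methoxy group stands on the central atom of the unit C7, C6, O1. On the product side C7-C9 is a new bond and O1-C2 is lost. C6-O1 rises to a double bond and C7-C6 drops to a single bond, and C6 ends as the carbon of an ester group. C2-C8 rises to a double bond and C8-C9 drops to a single bond, and the alkene of the product lies between C8 and C2. The ring in which the bonds form and break holds six atoms: C7, C6, O1, C2, C8 and C9. The path under discussion is the boat path, on which these six atoms lie roughly as in the boat form of cyclohexane.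

The forecaster judged the methoxy group on C6 to be the key accelerating substituent. The aryl group on C8 should have only a small effect, since it could not conjugate strongly with the bonds that change. The forecaster judged the chlorine on that ring remote and electronically mild. The forecaster assumed that a boat would pay an eclipsing and overlap penalty that a chair would avoid. That penalty should put the boat barrier well above a chair barrier. The forecaster pictured a fairly loose transition state. It expected O1-C2 to be stretched and C7-C9 to be longer still. The forecaster concluded that both changing bonds would stand about midway, and that the transition state would be central.

The calculation locates the saddle point of this boat path, with a single imaginary frequency of 506i cm-1. Along the path the bonds change in one stage. Within the motion across the saddle point, O1-C2 makes up 70% of the stretching of the two forming and breaking bonds in the imaginary mode, and C7-C9 makes up 30% of the stretching of the two forming and breaking bonds in the imaginary mode.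

The carbon-oxygen link of the ring comes next. It starts with O1-C2 at 1.42 Å at the reactant end of the path, and the saddle point has O1-C2 at 1.82 Å at the transition state. The forecast of 2.05 Å for O1-C2 was 0.23 Å too long.

On the opposite side of the ring, the optimised structures have C7-C9 at 1.54 Å at the product end of the path and C7-C9 at 2.47 Å at the transition state. The forecast of 2.25 Å for C7-C9 was 0.22 Å too short.

A second view of the saddle point comes from its bonding. By bond order is meant the Wiberg bond order in the IAO basis, by charge the IAO charge, at B3LYP-D3(BJ)/def2-SVP. The two drawn changes stand at a bond order of 0.27 for C7-C9 at the transition state and a bond order of 0.51 for O1-C2. Around the ring the structure has a bond order of 1.31 for C6-O1 and a bond order of 1.28 for C2-C8. Next to these stand a bond order of 1.47 for C7-C6 and a bond order of 1.54 for C8-C9.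

The atoms of the carbon-oxygen link can be followed by their charges, starting from O1 with a charge of -0.35 e at the reactant end of the path and C2 with a charge of -0.04 e. The saddle point has O1 with a charge of -0.43 e at the transition state and C2 with a charge of -0.10 e. The two methylene ends of the new bond start from C7 with a charge of -0.45 e at the reactant end of the path and C9 with a charge of -0.29 e. At the saddle point they carry C7 with a charge of -0.38 e at the transition state and C9 with a charge of -0.22 e.

Measured against the two ends of the path, C7-C9 has covered 27% of the way to its product bond order, and O1-C2 has covered 46% of the way to its product bond order. O1-C2 is further along than C7-C9 at the transition state. The two forming and breaking bonds have made 37% of their change in bond order on average at the transition state. On where the saddle point stands along the path, the blind forecast that the transition state would be central does not hold: the transition state is early.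

Energy is the remaining question, and what follows is electronic energy at M06-2X/def2-TZVP on geometries from B3LYP-D3(BJ)/def2-SVP in the gas phase, with each barrier counted from the reactant at its lowest located minimum, wherever nothing else is named. Between the two ends of the step lies a reaction energy that comes to -34.2 kcal/mol between the reactant and the product, each at its lowest located minimum, in electronic energy at M06-2X/def2-TZVP//B3LYP-D3(BJ)/def2-SVP in the gas phase. Two continuum treatments offer a check on the medium. Going from the gas phase to the SMD (solvation model based on density) continuum model of toluene at B3LYP-D3(BJ)/def2-SVP, in electronic energy, moves the barrier, counted from the reactant at its lowest located minimum, by 0.3 kcal/mol: the two values count as about the same. Going from the gas phase to the SMD (solvation model based on density) continuum model of acetonitrile at B3LYP-D3(BJ)/def2-SVP, in electronic energy, moves the barrier, counted from the reactant at its lowest located minimum, by 0.5 kcal/mol: the two values count as about the same. The height of the saddle point comes now. Keeping the structures of the saddle point and of the minima on both sides as B3LYP-D3(BJ)/def2-SVP gave them, the barrier in electronic energy above the reactant at its lowest located minimum in the gas phase is 21.5 kcal/mol at B3LYP-D3(BJ)/def2-SVP, 23.6 kcal/mol at B3LYP/6-31G(d), 20.2 kcal/mol at B3LYP-D3(BJ)/6-31G(d), 27.3 kcal/mol at M06-2X/6-31G(d) and 27.5 kcal/mol at M06-2X/def2-TZVP. The blind forecast of 29.0 kcal/mol for the barrier in electronic energy above the reactant at its lowest located minimum at M06-2X/def2-TZVP//B3LYP-D3(BJ)/def2-SVP in the gas phase was 1.5 kcal/mol too high, which counts as a hit.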